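Student: How high is the barrier of this step, and how far does that number differ from one level of theory to another?

Tutor: In `C(C[CH:8]=[CH2:2])C/[CH:9]=[CH:6]/[C:4](C1CC1)=[CH2:5]>>C1C[C@@H:8]2[CH2:2][CH2:5][C:4](C3CC3)=[CH:6][C@H:9]2C1`, the two bonds to make are C9-C8 and C5-C2. The drawing shows none that breaks outright. The other changes are C8-C2, C4-C5 and C9-C6, each of which drops to a single bond, and C6-C4, which rises to a double bond. As drawn, from left to right, this step is an intramolecular Diels-Alder reaction.

Now read the structures. Three methylene groups link C8 and C9, so the product has a five-membered ring beside a six-membered ring of C8, C2, C5, C4, C6 and C9, and the two rings share C9-C8. The three-membered ring on C4 stays where it is. At the saddle point the ring fusion is trans.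

That saddle point and the minima on both sides were optimised at B3LYP-D3(BJ)/def2-SVP, and every other level here is a single point on those structures. Two questions are open. How high is the barrier at the level of the optimisation, and what does each other level give?

Energies are given in electronic energy at B3LYP-D3(BJ)/def2-SVP in the gas phase and a barrier is counted from the reactant at its lowest located minimum, unless something else is named. The calculation gives a barrier of 23.8 kcal/mol above the reactant at its lowest located minimum, in electronic energy at B3LYP-D3(BJ)/def2-SVP in the gas phase. The step as a whole comes with a -33.1 kcal/mol reaction energy between the reactant and the product, each at its lowest located minimum, in electronic energy at B3LYP-D3(BJ)/def2-SVP in the gas phase.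

Take the basis set next, and keep the functional. Here the step has a barrier of 26.8 kcal/mol above the reactant at its lowest located minimum, in electronic energy at B3LYP-D3(BJ)/def2-TZVP//B3LYP-D3(BJ)/def2-SVP in the gas phase. The step as a whole comes with a -26.8 kcal/mol reaction energy between the reactant and the product, each at its lowest located minimum, in electronic energy at B3LYP-D3(BJ)/def2-TZVP//B3LYP-D3(BJ)/def2-SVP in the gas phase. With B3LYP-D3(BJ)/def2-SVP as the reference, B3LYP-D3(BJ)/def2-TZVP//B3LYP-D3(BJ)/def2-SVP gives a barrier, counted from the reactant at its lowest located minimum, that is 3.0 kcal/mol higher, in electronic energy in the gas phase.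

A second functional follows, on the basis set of the optimisation. This time the step has a barrier of 21.6 kcal/mol above the reactant at its lowest located minimum, in electronic energy at PBE0-D3(BJ)/def2-SVP//B3LYP-D3(BJ)/def2-SVP in the gas phase. The step as a whole shows a -43.8 kcal/mol reaction energy between the reactant and the product, each at its lowest located minimum, in electronic energy at PBE0-D3(BJ)/def2-SVP//B3LYP-D3(BJ)/def2-SVP in the gas phase. With B3LYP-D3(BJ)/def2-SVP as the reference, PBE0-D3(BJ)/def2-SVP//B3LYP-D3(BJ)/def2-SVP gives a barrier, counted from the reactant at its lowest located minimum, that is 2.2 kcal/mol lower, in electronic energy in the gas phase.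

With the third functional there are two basis sets to go through. One of them brings a barrier of 29.8 kcal/mol above the reactant at its lowest located minimum, in electronic energy at ωB97X-D/6-311+G(d,p)//B3LYP-D3(BJ)/def2-SVP in the gas phase. With it the step as a whole shows a -36.1 kcal/mol reaction energy between the reactant and the product, each at its lowest located minimum, in electronic energy at ωB97X-D/6-311+G(d,p)//B3LYP-D3(BJ)/def2-SVP in the gas phase. With B3LYP-D3(BJ)/def2-SVP as the reference, ωB97X-D/6-311+G(d,p)//B3LYP-D3(BJ)/def2-SVP gives a barrier, counted from the reactant at its lowest located minimum, that is 6.0 kcal/mol higher, in electronic energy in the gas phase.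

The other basis set brings a barrier of 30.4 kcal/mol above the reactant at its lowest located minimum, in electronic energy at ωB97X-D/def2-TZVP//B3LYP-D3(BJ)/def2-SVP in the gas phase. With it the step as a whole shows a -35.3 kcal/mol reaction energy between the reactant and the product, each at its lowest located minimum, in electronic energy at ωB97X-D/def2-TZVP//B3LYP-D3(BJ)/def2-SVP in the gas phase. With B3LYP-D3(BJ)/def2-SVP as the reference, ωB97X-D/def2-TZVP//B3LYP-D3(BJ)/def2-SVP gives a barrier, counted from the reactant at its lowest located minimum, that is 6.6 kcal/mol higher, in electronic energy in the gas phase.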